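Which bonds have to be made and broken, atom by atom, in `CC[N+:5](=[CH2:3])[O-:7].NC(=O)[CH:1]=[CH2:2]>>CC[N:5]1[CH2:3][C@@H:1](C(N)=O)[CH2:2][O:7]1`?

As drawn, from left to right, this step is a 1,3-dipolar cycloaddition of a nitrone to an alkene.

Two bonds form: C3-C1 joins the methylene carbon of the nitrone to the alkene carbon that bears the substituent, and O7-C2 joins the nitrone oxygen to the methylene end of the alkene. No atom leaves its partner in this step. C3-N5 drops to a single bond, and C1-C2 drops to a single bond. Look at each molecule in turn. In the nitrone `[CH2:3]=[N+:5]([O-:7])CC`, N5 carries the ethyl group, C3 and O7, with a formal positive charge on N5 and a formal negative charge on O7. In the alkene `[CH2:2]=[CH:1]C(N)=O`, C2 is a methylene end, and C1 carries one hydrogen and the carbamoyl group. The product `CC[N:5]1[CH2:3][C@@H:1](C(N)=O)[CH2:2][O:7]1` is a ring of five atoms with no formal charges: N5 is bonded to C3 and O7, C3 to C1, C1 to C2, and C2 to O7. The ethyl group stands on the ring nitrogen N5. The carbamoyl group stands on C1, which is a stereocentre.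

A reaction energy is the difference between the separate, relaxed molecules of the two sides; both levels are run on one set of geometries, from B3LYP-D3(BJ)/def2-SVP; the comparison is of electronic energies in the gas phase.

For this step the calculation gives a reaction energy of -32.4 kcal/mol at B3LYP-D3(BJ)/def2-SVP and of -35.6 kcal/mol at ωB97M-V/def2-TZVP, a shift of -3.2 kcal/mol.

Over 482 counted steps of this class, the median shift is -3.8 kcal/mol, with eight of ten between -6.0 kcal/mol and -2.4 kcal/mol; this step, one of those counted, lies inside that span.

For a further step in this class, the class's rule gives that step's reaction energy at ωB97M-V/def2-TZVP as the one at B3LYP-D3(BJ)/def2-SVP less 3.8 kcal/mol, with a margin of 2.2 kcal/mol (how far that span reaches from its median); it is the shift's spread that the margin measures: how near either level comes to the true value is another matter.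

Worked on this step, -32.4 kcal/mol less 3.8 kcal/mol makes -36.2 kcal/mol, against -35.6 kcal/mol at ωB97M-V/def2-TZVP; the difference, 0.6 kcal/mol, is inside the margin.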